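I write the step down before anything else: `c1cccc(-n2n(C)c(c(c2=O)/N=C/[c:7]2[cH:2][c:9](OC)c(cc2)OC)C)c1.[CH3:3]>>C1=CC(OC)=[C:9]([C@@H:2]([CH3:3])[C:7]1/C=N/c1c(n(n(C)c1C)-c1ccccc1)=O)OC`.

The forecaster pictured the methyl radical attacking a ring carbon of the dimethoxyphenyl group. It reasoned that C2 would change from flat to tetrahedral.

As drawn, the step is an attack of a small carbon radical at a carbon of a six-membered aromatic ring.

I read the drawing myself. C3 is the carbon of the methyl radical. C2 bears a hydrogen and sits in the ring between C7 and C9. C7 bears the side chain with the carbon-nitrogen double bond, and C9 bears a methoxy group. In the product C2-C3 is a new bond, C7-C2 and C2-C9 each drop to a single bond, and the radical centre is drawn on C7.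

Back to the forecaster. It expected the ring to give up its aromatic character. It judged the step exothermic because a strong carbon-carbon sigma bond would be gained. It reasoned that the transition state should be early, with a long forming bond and slight puckering at C2.

Attack at C2 should place spin on C7, on C9 and on the ring carbon para to C2. The forecaster argued that spin on C7 would spread across the carbon-nitrogen double bond and onto the pyrazolone. That spread should lower the barrier compared with plain benzene. The methoxy group on C9 should add a small further stabilisation. The forecaster assumed that the nearly neutral methyl radical would meet little polar acceleration or penalty. The two flanking substituents should cost a small amount, and the forecaster judged the net effect a small gain.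

It expected that joining two separate species into one would cost translational and rotational entropy. It took zero-point and thermal terms to offset part of that cost, but was mistaken about zero-point energy, which adds to the cost in such an addition. The forecaster reasoned that the remainder would sit on top of the electronic barrier.

Now I turn to the calculation. Behind structures and energies stands the neural network potential OrbMol v2. Gas-phase free energy (1 atm, 298 K, low modes after Grimme) is meant, measured from the isolated molecules.

How high is the climb? This step has a 17.4 kcal/mol barrier. The blind guess of 15.5 kcal/mol for the barrier came out 1.9 kcal/mol too low. A single starting conformer stands behind the barrier.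

For the whole step I note a reaction energy of -4.4 kcal/mol between the separated, relaxed molecules of the two sides.

I take the ring bonds now. The calculation returns a C7-C2 separation of 1.40 Å in the path's first minimum, C7-C2 measuring 1.42 Å at the saddle and C7-C2 measuring 1.50 Å at the path's end. The other ring bond shows C2-C9 measuring 1.38 Å at the start of the path, C2-C9 measuring 1.40 Å in the transition structure and C2-C9 measuring 1.50 Å at the path's product end.

Now the forming bond. I note C2-C3 measuring 1.55 Å at the path's product end. Beside that stands C2-C3 measuring 2.22 Å at the saddle point. The forecast of 2.28 Å for C2-C3 lay 0.06 Å too long. The potential imitates ωB97M-V with def2-TZVPD. The energy of the separated reactants was raised by four tenths of a kcal/mol, to agree with DFT on similar steps.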